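The groups at the reacting atoms can be read off the reaction as drawn: `Cl[C:2]1=[CH:3][CH:1]=[CH:6]C1.O=C1C=CC(=O)[CH:9]=[C:4]1F>>O=C1C=CC(=O)[C@@H:9]2[C@H:6]3C[C@:2](Cl)([CH:3]=[CH:1]3)[C@:4]12F`. The step drawn here, read from left to right, is a Diels-Alder reaction. The diene, `Cl[C:2]1=[CH:3][CH:1]=[CH:6]C1`, is a five-membered carbon ring. Its two double bonds are C2-C3 and C1-C6, linked through the single bond C3-C1, and a methylene carbon closes the ring between C2 and C6. Chlorine sits on C2, one end of the diene; the other end, C6, bears hydrogen. The second reactant, `O=C1C=CC(=O)[CH:9]=[C:4]1F`, is a fluorinated quinone: a ring of six carbons with two carbonyl groups, and with two carbon-carbon double bonds between them. The reacting double bond is C4-C9, with fluorine on C4 and hydrogen on C9, and each of these two atoms is bonded to a carbonyl carbon. The other ring double bond lies between two unlabelled carbons that bear hydrogen, and it stays as drawn. Two bonds form: C2-C4 joins the chlorine-bearing carbon to the fluorine-bearing carbon, and C6-C9 joins the two labelled carbons that bear hydrogen. C2-C3 drops to a single bond, as do C1-C6 and C4-C9, while C3-C1 rises to a double bond. At the saddle point, C2, C3, C1, C6, C9 and C4 form a ring of six atoms, and the transition state is endo. The product, `O=C1C=CC(=O)[C@@H:9]2[C@H:6]3C[C@:2](Cl)([CH:3]=[CH:1]3)[C@:4]12F`, has a new ring with C3-C1 as its double bond, bridged by the methylene carbon between C2 and C6. C2 now bears chlorine and C4 fluorine, and C6 and C9 each bear one hydrogen. Counted from the separated molecules: electronic energies, gas phase, geometries from B3LYP-D3(BJ)/def2-SVP throughout. The barrier of this step: 5.8 kcal/mol at B3LYP-D3(BJ)/def2-SVP; 10.7 kcal/mol at B3LYP-D3(BJ)/def2-TZVP; the move, +4.9 kcal/mol. Eight of ten of the 3,831 steps of its class computed alike show a move between +3.3 kcal/mol and +5.1 kcal/mol, with a median of +4.1 kcal/mol: this step lies inside that span. Add the class's median to a barrier at B3LYP-D3(BJ)/def2-SVP: in eight of ten or more of these steps the sum lay within 1.0 kcal/mol of the barrier at B3LYP-D3(BJ)/def2-TZVP; on a next step of the class allow for as much. Held against this step: the sum, 9.9 kcal/mol, lies 0.8 kcal/mol from the barrier at B3LYP-D3(BJ)/def2-TZVP, 10.7 kcal/mol: inside the allowance.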